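The bonds to be made and broken carry their atom labels in the reaction as drawn: `C[S:5]C1CC1.N#Cc1ccc([C:3](=[O:6])[O:8][OH:7])cc1>>C[S@:5](C1CC1)=[O:7].N#Cc1ccc([C:3]([OH:6])=[O:8])cc1`. The step drawn here, read from left to right, is an oxidation of a sulfide or thiophene at sulfur by a peracid.

Take the sulfur atom of the sulfide. S5 carries two carbon groups, a methyl group and a cyclopropyl group, whose ring has three carbons. It bears no oxygen and no hydrogen, and it is neutral as drawn. The other molecule is the peracid: a benzene ring with a cyano group at one ring position and the peracid group at the opposite position. In that group C3 stands on the ring and holds O6 by a double bond and O8 by a single bond; O8 is joined to O7, and O7 carries H7.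

The oxygen that S5 takes up is the outer one, O7, and S5-O7 forms. O7 gives up both of its partners in the peracid: O7-O8 breaks and O7-H7 breaks. H7 stays on the peracid side and passes to the carbonyl oxygen O6, where H7-O6 forms. Around C3 the two oxygens exchange their bond types: O8-C3 rises to a double bond, and C3-O6 drops to a single bond. The cyano group, the benzene ring, the methyl group and the cyclopropyl ring keep all their bonds as drawn.

The products are a sulfoxide, drawn with one defined configuration at S5, which now bears O7, and a carboxylic acid, with the former H7 on O6.

Both barriers are electronic energies in the gas phase, counted from the complex of the two partners, on geometries from B3LYP-D3(BJ)/def2-SVP. The barriers here count from the complex to which the two molecules first bind: at B3LYP-D3(BJ)/def2-SVP it lies 10.5 kcal/mol below them, and from them the barrier would read -0.8 kcal/mol, a negative number. The depth of the complex is no sharp number here: in a double-zeta basis close partners borrow each other's basis functions, and that lowers both the complex and the transition state by a few kcal/mol against the separated molecules. The barrier of this step: 9.7 kcal/mol at B3LYP-D3(BJ)/def2-SVP; 16.8 kcal/mol at ωB97M-V/def2-TZVP; the move, +7.1 kcal/mol. For that change the class's median is +6.7 kcal/mol over 75 steps computed alike; eight of ten lie between +6.0 kcal/mol and +8.0 kcal/mol; this step lies inside that span. What to allow for on a next step of this class computed alike: 1.3 kcal/mol around the barrier at B3LYP-D3(BJ)/def2-SVP with the class's median added, as in eight of ten or more of these steps. For this step too the sum came within the allowance: 16.4 kcal/mol, 0.4 kcal/mol from its barrier at ωB97M-V/def2-TZVP; with nothing added the two barriers lie 7.1 kcal/mol apart; this step is one of the 75 steps counted.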